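`CC/[CH:1]=[N+:3](/C)[O-:4].CCO[C:2]#[CH:5]>>CCO[C:2]1=[CH:5][O:4][N:3](C)[C@H:1]1CC`

`CC(=O)/[CH:1]=[N+:3](/C)[O-:4].CCO[C:2]#[CH:5]>>CCO[C:2]1=[CH:5][O:4][N:3](C)[C@@H:1]1C(C)=O`

One class holds both reactions shown: taken from left to right as drawn, either one is a 1,3-dipolar cycloaddition of a nitrone to an alkyne.

Both the ethyl member and the acetyl member take the same alkyne on the left-hand side, with an ethoxy group on C2 and a hydrogen on C5. Both also take a nitrone with the same working part: C1 double-bonded to N3, N3 carrying a methyl group and the positive charge, and O4 on N3 carrying the negative charge. The right-hand side of each reaction is a single molecule with one ring of five atoms, made of C1, C2, C5, O4 and N3, and no formal charges. Two bonds are new in that ring: C1-C2 forms and O4-C5 forms. C1-N3 drops to a single bond. C2-C5 is drawn triple on the left and double on the right.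

The one group that differs stands on C1: an ethyl group in the ethyl member, an acetyl group in the acetyl member. C1 is an atom whose bonds change, so the group sits directly on such an atom on both sides: on the double-bonded carbon of the nitrone on the left, and on the ring carbon between N3 and C2 on the right. In the acetyl member the carbonyl carbon is the atom bonded to C1, with the oxygen beyond it.

A difference of 1.0 kcal/mol or less is too close to call; above that, the lower reaction energy is the more negative or less positive one; at neither level is a structure relaxed again: reactants and products stand as optimised at B3LYP-D3(BJ)/def2-SVP; right-hand side less left-hand side, taken between the separate, relaxed molecules of the two sides: that is either member's reaction energy; the reaction energies compared are electronic ones, for the gas phase.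

At M06-2X/def2-TZVP, -50.4 kcal/mol is computed as the reaction energy of the ethyl member, -48.5 kcal/mol as that of the acetyl member; the two differ by 1.9 kcal/mol, with the ethyl member the lower.

The ethyl member has a reaction energy of -53.5 kcal/mol at ωB97M-V/def2-TZVP, the acetyl member one of -51.9 kcal/mol; the ethyl member's reaction energy is the lower of the two, by 1.6 kcal/mol.

The difference, the acetyl member's reaction energy less the ethyl member's, is what a formal exchange would cost or give: the acetyl member's reaction forwards together with the ethyl member's backwards.

On going from M06-2X/def2-TZVP to ωB97M-V/def2-TZVP the reaction energy of the ethyl member shifts by -3.1 kcal/mol, the one of the acetyl member by -3.4 kcal/mol; the difference between the two changes by 0.3 kcal/mol, from +1.9 kcal/mol to +1.6 kcal/mol.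

The count for this class covers 474 pairs built from 451 reactions: a reaction energy shifts by 2.8 kcal/mol in the median, a difference by 0.3 kcal/mol (sizes only); eight in ten differences change by 0.6 kcal/mol at most; ranking is possible at M06-2X/def2-TZVP for 319 pairs: at ωB97M-V/def2-TZVP the ranking comes out the same in 298, opposite in none, too close to call in 21; this pair is one of the pairs counted for the class.

In the case of one more pair from this class, take the difference as it stands at M06-2X/def2-TZVP and use that value at ωB97M-V/def2-TZVP: eight pairs out of ten stay within 0.6 kcal/mol; of the 319 ranked pairs the ranking survives in 298; a difference changes by 0.3 kcal/mol in the median, a reaction energy on its own shifts by 2.8 kcal/mol: at least twice as much; whether either level is right in itself, these counts do not say.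

Carried over unchanged, this pair's difference would be off by 0.3 kcal/mol, within the 0.6 kcal/mol allowed; and the ethyl member keeps the lower reaction energy from M06-2X/def2-TZVP to ωB97M-V/def2-TZVP.

How often such an estimate holds was counted on some computed cases of the class; for further cases it may hold less often.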